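State for the reaction `[CH2:2]=[N+:4]=[N-:6].Clc1ccccc1C[C:3]#[CH:9]>>Clc1ccccc1C[C:3]1=[CH:9][N:6]=[N:4][CH2:2]1` which bonds change, where the transition state lies and how high the barrier is.

Two bonds have to be made, C2-C3 and N6-C9. None has to be broken outright: C2-N4 drops to a single bond, and C3-C9 goes from a triple bond to a double bond. As drawn, from left to right, this step is a 1,3-dipolar cycloaddition of a diazo compound to an alkyne.

The structures say which atoms meet. C2 is the methylene carbon of the diazo compound, N4 its central nitrogen with the formal plus charge, and N6 its terminal nitrogen with the formal minus charge. C9 is the alkyne carbon that bears hydrogen, and C3 is the alkyne carbon that bears the methylene link to the benzene ring, whose chlorine stands on the ring carbon next to that link. The benzene ring with its chlorine is drawn alike on both sides. C2 joins C3 and N6 joins C9, so C2, N4, N6, C9 and C3 close a ring of five atoms in the drawn product, with the formal charges on N4 and N6 gone. C3 keeps its methylene link in that ring, and C9 keeps its hydrogen. N4-N6 is drawn double on both sides.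

For the numbers, energies are given in electronic energy at B3LYP-D3(BJ)/def2-SVP in the gas phase and a barrier is counted from the complex of the two partners, unless something else is named. Likewise, the bond orders are of Wiberg's kind, in the IAO basis and the charges are IAO charges.

The atoms to look at on the way up are C2 and C3, and N6 and C9. In the calculation, at 25% of the stretch of the path in which the bonds change, the electronic energy at B3LYP-D3(BJ)/def2-SVP in the gas phase is 17.1 kcal/mol above the complex of the two partners, with C2-C3 at 2.32 Å (bond order 0.23), N6-C9 at 2.39 Å (0.20).

Where does the transition state lie? 31% of the stretch of the path in which the bonds change lies before the transition state. Judged by how far the bond changes have come at the transition state, 27% on average (under 40% early, over 60% late), the transition state is early; the per cent of the stretch says where it lies on the way, which is another measure.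

How high is the barrier at that saddle point? The calculation gives a barrier that comes to 17.8 kcal/mol above the complex of the two partners, in electronic energy at B3LYP-D3(BJ)/def2-SVP in the gas phase. The same saddle point carries a barrier that comes to 20.3 kcal/mol above the complex of the two partners, in electronic energy at ωB97M-V/def2-TZVP//B3LYP-D3(BJ)/def2-SVP in the gas phase. The path runs in one stage.

On the other side of the saddle point, the atoms to look at are again C2, C3, N6 and C9. How far have the two new bonds come there? On the computed path, at 77% of the stretch of the path in which the bonds change, the electronic energy at B3LYP-D3(BJ)/def2-SVP in the gas phase is 20.8 kcal/mol below the complex of the two partners, with C2-C3 at 1.64 Å (bond order 0.92), N6-C9 at 1.89 Å (0.79). From the point at 77% of that stretch the energy has 30.2 kcal/mol yet to fall to the minimum at the product end of the path. The step carries a reaction energy that comes to -51.0 kcal/mol between the minima at the two ends of the path, in electronic energy at B3LYP-D3(BJ)/def2-SVP in the gas phase.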